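How far does the barrier of this step shift between the two calculations, and what do I allow for on a next step like it?

Start with the groups in the drawing: `N#Cc1cccc([C:3]2=[CH:9][C@@H:5]([B:1]3OCCO3)[CH:4]=[CH:2]2)c1>>N#Cc1cccc([C:3]2=[CH:2][C@H:4]([B:1]3OCCO3)[CH:5]=[CH:9]2)c1`. The boron, B1, sits on C5 of the five-carbon ring. B1 is also part of a five-membered ring of its own, closed by two oxygens and two methylene carbons. Beside the boron, C5 carries one hydrogen, and C5 is the one ring carbon with no double bond to it. Its ring neighbours are C4 and C9, and each of them bears one hydrogen. C4 is double-bonded to C2, which also bears one hydrogen. C9 is double-bonded to C3, and C3 carries a phenyl ring with a cyano group in the meta position.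

The step drawn here, read from left to right, is a [1,5]-sigmatropic shift of a boryl group around a cyclopentadiene ring. The two sides of this step are mirror images of one molecule, which a drawing without stereo marks does not show: the step is degenerate.

Now for the bonds. B1-C5 breaks and B1-C4 forms in the same step. C5-C9 rises to a double bond, and so does C2-C3, while C4-C2 and C3-C9 each drop to a single bond. In the product, C4 bears the boron and its one hydrogen and has no double bond to it. C5 bears one hydrogen and is double-bonded to C9, and the cyanophenyl-bearing C3 is double-bonded to C2.

Barriers from the reactant at its lowest located minimum, in electronic energy, in the gas phase, on geometries optimised at B3LYP-D3(BJ)/def2-SVP. This step's barrier is 13.3 kcal/mol at B3LYP-D3(BJ)/def2-SVP and 15.0 kcal/mol at B3LYP-D3(BJ)/def2-TZVP: it moves by +1.7 kcal/mol. In its class 92 steps are computed alike, median move +0.8 kcal/mol; eight of ten of those steps lie between +0.3 kcal/mol and +1.5 kcal/mol: this step lies over the upper end of that span. Take the barrier at B3LYP-D3(BJ)/def2-SVP of a next step computed alike and add the median of its class; the barrier at B3LYP-D3(BJ)/def2-TZVP should lie within 0.7 kcal/mol of that: in the class itself that held for eight of ten or more of the steps. The bare distance between this step's two barriers is 1.7 kcal/mol; with the median added the sum reads 14.1 kcal/mol and misses by 0.9 kcal/mol: outside the allowance. This step is not among the 92 steps counted.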